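In `C[C:6](=[O:9])[N:7](C)[Si:5](C)(C)C(F)F>>C/[C:6]([O:9][Si:5](C)(C)C(F)F)=[N:7]\C`, the bond to make is Si5-O9 and the bond to break is Si5-N7. As drawn, from left to right, this step is a 1,3-shift of a silyl group from nitrogen to oxygen. The starting molecule is an amide with silicon on its nitrogen. C6 is the carbonyl carbon: it carries a methyl group, a double bond to O9 and a single bond to N7. N7 has three neighbours: C6, a methyl group and Si5. Si5 has four: N7, two methyl groups and a difluoromethyl group, whose carbon bears two fluorine atoms and one hydrogen. O9 starts out bonded to C6 alone. N7 and O9 share C6 as their common neighbour, and neither molecule has a formal charge on any atom. In the product, O9 now bears C6 and Si5, and C6-O9 drops to a single bond. N7-C6 rises to a double bond, and N7 now bears C6 and its methyl group. Counted from the reactant at its lowest located minimum: electronic energies, gas phase, geometries from B3LYP-D3(BJ)/def2-SVP throughout. The barrier of this step: 13.9 kcal/mol at B3LYP-D3(BJ)/def2-SVP; 13.0 kcal/mol at B3LYP-D3(BJ)/def2-TZVP; the move, -0.9 kcal/mol. Over 185 steps of the class, computed alike, that change has a median of -0.5 kcal/mol; its middle eight tenths run from -0.9 kcal/mol to -0.2 kcal/mol: this step lies at the lower edge of that span. An estimate for a next step of the class computed alike: its barrier at B3LYP-D3(BJ)/def2-SVP and the class's median on top, 0.4 kcal/mol either way, for the barrier at B3LYP-D3(BJ)/def2-TZVP; eight of ten or more of the counted steps bear that out. On this step itself the barrier at B3LYP-D3(BJ)/def2-SVP lies 0.9 kcal/mol from the one at B3LYP-D3(BJ)/def2-TZVP; the median added brings it to 13.4 kcal/mol, 0.4 kcal/mol away: within the allowance. This step belongs to the 185 steps counted.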